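Every bond stays in place on both sides of the step, and the start and the end share one drawing. All the rings stay whole, and every substituent stays on its carbon. The source of both energies and geometries is a neural network potential named OrbMol v2. I only need to look at the atoms that flank each axis, and I take the molecules one at a time.

First comes compound P, `F[c:6]1cc2c(=O)c(C(=O)O)cn(C3CC3)c2[cH:2][c:5]1-[n:8]1[cH:4]cn[c:7]1[CH3:1]`. An imidazole ring sits on a quinolone core, and the bond N8-C5 joins them. The far ring of the core holds a ketone and a carboxylic acid, and its nitrogen carries a cyclopropyl ring. Next to the axis of compound P, C4 bears a hydrogen, C7 bears a methyl group, C2 bears a hydrogen and C6 bears a fluorine.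

Then I draw compound Q, `Nc1c2c(nc(n1)N)[cH:13][c:15]([c:12](C)c2)-[c:16]1[cH:11]ccc[c:10]1[CH2:9]C`. Here a benzene ring meets the benzene half of a quinazoline at C16-C15. The pyrimidine half of that quinazoline carries amino groups. Around C16-C15 of compound Q, C11 bears a hydrogen, C10 bears a methylene carbon, C13 bears a hydrogen and C12 bears a methyl group. That methylene carbon belongs to an ethyl group.

Last comes compound R, `c1(cc[cH:24][c:22]([c:19]1[CH3:21])-[c:23]1[c:18](F)ccc[cH:20]1)-c1oc2c(n1)cc(c(c2)OCC#N)CNCCO`. The bond C22-C23 joins two benzene rings. The ring holding C22 also carries a benzoxazole. The benzene half of that benzoxazole bears a cyanomethoxy group and a side chain, in which a methylene leads to a secondary amine and then a hydroxyethyl group. Next to the axis of compound R, C19 bears a methyl group, C24 bears a hydrogen, C18 bears a fluorine and C20 bears a hydrogen.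

In each the step is the passage of two joined aromatic rings through one plane. I picture one ring held still while the other turns about the axis. Each flanking atom on one ring must then pass a partner on the other ring. I pair them up. Going through the plane brings C7 of compound P past C2 and C4 past C6. In the flat form of compound Q C10 lines up with C13, and C11 with C12. At the saddle point C19 of compound R faces C20 and C24 faces C18. I now have the pairs that meet in each molecule.

Which of the three has the lowest barrier, and which has the highest? I work through them in drawing order.

The measure is gas-phase electronic energy, from the starting minimum. I find a saddle point 6.2 kcal/mol above the start for compound P. Each barrier comes from one starting conformer only. At the transition state the angle between the two ring planes of compound P comes to 0°; it is about 55° at the start and about 55° at the end. Where C7 of compound P passes C2, H1···H2 closes to 2.01 Å in the transition state. The end minus the start of compound P is 0.3 kcal/mol, too little to call one the lower. The potential stands in for ωB97M-V with def2-TZVPD.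

I turn to the quinazoline, where I read a 20.2 kcal/mol barrier for compound Q. At the saddle point the twist about C16-C15 of compound Q comes to 1°; it is about 85° at the start and about 75° at the end. At the transition state, where C10 of compound Q meets C13, H9···H13 is down to 1.71 Å. The end of compound Q lies at 0.3 kcal/mol against the start, which counts as level.

The benzoxazole comes last, and there I note a saddle point 14.7 kcal/mol above the start for compound R. At the transition state the twist about C22-C23 of compound R comes to 6°; it is about 65° at the start and about 85° at the end. Where C19 of compound R passes C20, H21···H20 closes to 1.86 Å in the transition structure. The end minus the start of compound R is 0.3 kcal/mol, too little to call one the lower. A single transition state was located in each molecule, and more may exist.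

I set the barriers side by side. From the lowest barrier to the highest the order is compound P, compound R, compound Q. I add one last note to my page. These are different molecules, so a gap in barrier need not come from the axis alone.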